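`CO/[CH:5]=[CH:3]/[CH:9]=[CH2:2].C/[CH:8]=[CH:1]/C#N>>CO[C@@H:5]1[CH:3]=[CH:9][CH2:2][C@@H:8](C)[C@@H:1]1C#N`

`N#C/[CH:5]=[CH:3]/[CH:9]=[CH2:2].C/[CH:8]=[CH:1]/C#N>>C[C@H:8]1[CH2:2][CH:9]=[CH:3][C@H:5](C#N)[C@@H:1]1C#N`

The two reactions drawn here belong to one class: read from left to right, each is a Diels-Alder reaction.

The one change between the two: the group on C5 of the diene, methoxy in the methoxy member and cyano in the cyano member. Everything else in the drawings is identical. Each diene is a four-carbon chain running C5, C3, C9, C2, with double bonds C3-C5 and C2-C9 and a methylene end at C2. Both members share one partner, a dienophile with its double bond between C8 and C1; C8 carries a methyl group and C1 carries a cyano group. Two bonds form, C2-C8 and C5-C1, and no bond breaks. C3-C5, C2-C9 and C8-C1 each drop to a single bond, and C3-C9 rises to a double bond. The changed group sits directly on a reacting atom: C5 is the carbon that gains the bond to C1. Each product is a six-membered carbon ring running C5, C3, C9, C2, C8, C1, with C3-C9 as its one ring double bond. The methoxy member's product has a methoxy group on C5, a cyano group on C1 and a methyl group on C8. The cyano member's product has cyano groups on both C5 and C1 and a methyl group on C8.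

Both members' barriers are counted from the separated molecules; the barriers are told in electronic energy, in the gas phase; the energies at both levels rest on the geometries optimised at B3LYP-D3(BJ)/def2-SVP; no lower barrier is named where the two lie within 1.0 kcal/mol. The members are compared by their endo transition states, and the exo ones are left out.

At B3LYP-D3(BJ)/def2-SVP, the methoxy member has a barrier of 13.3 kcal/mol and the cyano member one of 16.8 kcal/mol; the methoxy member's is the lower by 3.5 kcal/mol.

At ωB97M-V/def2-TZVP the calculation gives 19.9 kcal/mol for the methoxy member and 22.9 kcal/mol for the cyano member; between the two lies a gap of 3.0 kcal/mol, the methoxy member being the lower.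

The change from B3LYP-D3(BJ)/def2-SVP to ωB97M-V/def2-TZVP moves the methoxy member's barrier by +6.6 kcal/mol and the cyano member's by +6.1 kcal/mol: the gap (the cyano member's barrier less the methoxy member's) goes from +3.5 kcal/mol to +3.0 kcal/mol and so moves by 0.5 kcal/mol.

Among 3,504 counted pairs that 3,747 reactions of the class form, barriers move by 6.8 kcal/mol in the median, gaps by 0.4 kcal/mol, each taken without its sign; in eight of ten pairs the gap moves by 0.8 kcal/mol at most; among the 2,050 pairs with a called gap at B3LYP-D3(BJ)/def2-SVP the order is the same at ωB97M-V/def2-TZVP for 1,708, the other way round for 3 and too close to call for 339; the count holds this pair too.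

Where a further pair of the class comes in, the estimate of the gap at ωB97M-V/def2-TZVP is the gap at B3LYP-D3(BJ)/def2-SVP, to within 0.8 kcal/mol in eight cases of ten; against a gap's 0.4 kcal/mol, a barrier's own median move is 6.8 kcal/mol: twice as much or more; these numbers are on the change of level alone, not on how true either level is.

The gap of this pair moves by 0.5 kcal/mol, which lies within the 0.8 kcal/mol of eight in ten; and the order stands: the lower barrier is the methoxy member's at B3LYP-D3(BJ)/def2-SVP and at ωB97M-V/def2-TZVP.

How often such an estimate holds was counted on some computed cases of the class; for further cases it may hold less often.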